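Question: for the fragmentation of `C[C@@H](C=O)C(C)(N)N` into `C/C=C(\C)N` and `NC=O`, which bonds change, and what barrier does each level of theory assign to the one saddle point?

Answer. Read the bonds off the labelled reaction `C[C:1](N)([NH2:3])[C@@H:8](C)[CH:2]=O>>C/[C:1](N)=[CH:8]\C.O=[CH:2][NH2:3]`. N3-C2 forms. C8-C2 breaks, and C1-N3 breaks. C1-C8 rises to a double bond. In the reactant `C[C:1](N)([NH2:3])[C@@H:8](C)[CH:2]=O`, C1 carries a methyl group and two amino groups, one of them N3. Its neighbour C8 carries a methyl group and the aldehyde carbon C2. The amino nitrogen N3 leaves C1 and ends on C2, while C2 leaves C8. The aldehyde carbon keeps its oxygen and its hydrogen throughout, so it departs with N3 as `O=[CH:2][NH2:3]`. What remains is `C/[C:1](N)=[CH:8]\C`, in which C1 still holds its other amino group. At the saddle point the reacting atoms C1, N3, C2 and C8 form a ring of four atoms.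

The saddle point and the minima on both sides of it were optimised at B3LYP-D3(BJ)/def2-SVP in the gas phase. Every other level enters as a single point on those geometries. Two questions are open. How high is the barrier at each level? Where does the product side lie against the reactant side at each level?

A convention comes before any energy: energies are given in electronic energy at B3LYP-D3(BJ)/def2-SVP in the gas phase, unless something else is named, and a barrier is counted from the minimum at the reactant end of the path.

Now the barriers. According to the calculation, on the geometries optimised at B3LYP-D3(BJ)/def2-SVP, the saddle point's and those of the minima on both sides, the barrier in electronic energy above the minimum at the reactant end of the path in the gas phase comes to 39.0 kcal/mol at B3LYP-D3(BJ)/def2-SVP, 38.9 kcal/mol at B3LYP/def2-SVP and 42.6 kcal/mol at ωB97M-V/def2-TZVP.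

The reaction energies come next, in the same order of levels. The level of the geometry itself yields a -2.3 kcal/mol reaction energy in electronic energy between the minima at the two ends of the path at B3LYP-D3(BJ)/def2-SVP in the gas phase. The second level in the series has a -4.4 kcal/mol reaction energy in electronic energy between the minima at the two ends of the path at B3LYP/def2-SVP//B3LYP-D3(BJ)/def2-SVP in the gas phase. For the third level the result is a 1.0 kcal/mol reaction energy in electronic energy between the minima at the two ends of the path at ωB97M-V/def2-TZVP//B3LYP-D3(BJ)/def2-SVP in the gas phase.

Last come the shifts of the barrier against the level of the geometry. For the one single-point level, set against B3LYP-D3(BJ)/def2-SVP, B3LYP/def2-SVP//B3LYP-D3(BJ)/def2-SVP moves the barrier, counted from the minimum at the reactant end of the path, by 0.1 kcal/mol, which counts as about the same, both in electronic energy in the gas phase. For the other, set against B3LYP-D3(BJ)/def2-SVP, ωB97M-V/def2-TZVP//B3LYP-D3(BJ)/def2-SVP raises the barrier, counted from the minimum at the reactant end of the path, by 3.7 kcal/mol, both in electronic energy in the gas phase.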